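On the left of `CC(C)[C@:4]1(C(F)(F)F)[CH2:3][C:1](=O)[O:6]1>>CC(C)[C:4](C(F)(F)F)=[CH2:3].O=[C:1]=[O:6]`, C4 bears an isopropyl group and a trifluoromethyl group, and it is a stereocentre as drawn. Its ring neighbour C3 is a methylene carbon with two hydrogens and no other substituent. C1 is the carbonyl carbon of the lactone, and O6 is the ring oxygen, joined to C1 and to C4. As drawn, from left to right, this step is a loss of carbon dioxide from a beta-lactone ([2+2] cycloreversion to an alkene).

The reactant is one neutral molecule with one ring, and no other reagent appears on either side of the arrow. The ring has four members, which run C4, C3, C1, O6 and back to C4. The only double bond as drawn is the carbonyl bond on C1, which points out of the ring and carries an unlabelled oxygen. C4 bears no hydrogen. Its two substituents lie outside the ring, and neither takes part in the drawn change: the isopropyl group keeps its two methyl groups and its hydrogen, and the trifluoromethyl group keeps its three fluorines.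

All four ring bonds are involved in the change. Two of them break: C3-C1 and C4-O6. The other two remain, and each rises to a double bond: C3-C4 and O6-C1. The carbonyl bond on C1 stays as it is drawn.

The right-hand side holds two molecules, and the ring is gone. One is an alkene: C3 is now a terminal methylene end, and C4, its double-bond partner, bears the isopropyl and trifluoromethyl groups and is a stereocentre no more. The other is carbon dioxide, in which C1 bears two double bonds to oxygen, one of them to O6.

Both barriers count from the reactant at its lowest located minimum, at B3LYP-D3(BJ)/def2-SVP, with geometries and harmonic frequencies of that level, as an ideal gas at 298.15 K and 1 atm; in this class one molecule passes through the saddle point. From electronic to Gibbs free energy a barrier adds three changes: zero-point energy, thermal enthalpy, and entropy times minus the temperature. The barrier goes from 39.1 kcal/mol in electronic energy to 36.0 kcal/mol in free energy: by -3.1 kcal/mol. One molecule keeps its translation and nearly all its rotation: the entropy term alone comes to -1.1 kcal/mol. 170 reactions counted for the class: a median correction of -2.9 kcal/mol, four in five between -3.4 kcal/mol and -2.3 kcal/mol; here it lies inside that range. What to try on a further reaction of the class: take off 2.9 kcal/mol, allow a margin of 0.6 kcal/mol; at least four cases in five stayed inside that. 39.1 kcal/mol less 2.9 kcal/mol leaves 36.2 kcal/mol; computed: 36.0 kcal/mol; the gap, 0.2 kcal/mol, lies inside the margin.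

How often such an estimate holds was counted on some computed cases of the class; for further cases it may hold less often.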